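Let us put the drawing on the board and read it slowly: `Clc1ccc([N:7]=[N+:6]=[N-:5])cc1.CC(C)[C:3]#[C:4]C>>CC(C)[c:3]1[n:7](-c2ccc(Cl)cc2)[n:6][n:5][c:4]1C`. On the left we have the chain N5, N6, N7, and a para-chlorophenyl ring sits on N7. N5 is the free end of that chain. In the alkyne, C3 carries an isopropyl group and C4 carries a methyl group, so neither alkyne carbon bears a hydrogen. Reading across the arrow, we see that N7-C3 forms and N5-C4 forms. The aryl group stays on N7, the isopropyl group stays on C3, and the methyl group stays on C4. The product on the right holds a ring of five atoms.

As drawn, from left to right, this step is a 1,3-dipolar cycloaddition of an azide to an alkyne.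

What would someone expect with only these structures in hand? The forecaster reasoned that the aryl group would make this azide a little more reactive than an alkyl azide. The forecaster thought that the two alkyl groups on an unstrained alkyne would make it a sluggish partner. The forecaster concluded that the barrier should be that of an uncatalysed thermal reaction with an unactivated internal alkyne. The forecaster reasoned that trading two pi bonds for two sigma bonds should make the reaction energy negative.

Now we need a convention for our energies: unless something else is named, barriers are counted from the separated molecules and given in electronic energy, in the gas phase, at ωB97M-V/def2-TZVP//B3LYP-D3(BJ)/def2-SVP. How high is the climb? The calculation gives a barrier of 19.9 kcal/mol at ωB97M-V/def2-TZVP//B3LYP-D3(BJ)/def2-SVP in the gas phase, in electronic energy, above the separated molecules. The blind forecast of 26.0 kcal/mol for the barrier in electronic energy above the separated molecules at ωB97M-V/def2-TZVP//B3LYP-D3(BJ)/def2-SVP in the gas phase lies 6.1 kcal/mol over the calculated value.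

Next we ask where the count begins. We can also start from the complex of the two partners, the minimum at the reactant end of the path. Counted that way, we have a barrier of 26.4 kcal/mol at ωB97M-V/def2-TZVP//B3LYP-D3(BJ)/def2-SVP in the gas phase, in electronic energy, above the complex of the two partners.

Let us now go to the level that built the geometries and compare the two zeros there. In the calculation, counted from the complex of the two partners the barrier in electronic energy at B3LYP-D3(BJ)/def2-SVP in the gas phase is 8.2 kcal/mol higher than counted from the separated molecules. The depth of the complex is no sharp number here: in a double-zeta basis close partners borrow each other's basis functions, and that lowers both the complex and the transition state by a few kcal/mol against the separated molecules.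

Now we hold the structures still and change only the method. Side by side, keeping the structures of the saddle point and of the minima on both sides as B3LYP-D3(BJ)/def2-SVP gave them, the barrier in electronic energy above the separated molecules in the gas phase is 14.0 kcal/mol at B3LYP-D3(BJ)/def2-SVP, 20.3 kcal/mol at B3LYP/6-31G(d), 19.8 kcal/mol at M06-2X/6-311+G(d,p), 18.5 kcal/mol at ωB97X-D/def2-SVP and 19.9 kcal/mol at ωB97M-V/def2-TZVP. Taking these one at a time, going from B3LYP-D3(BJ)/def2-SVP to B3LYP/6-31G(d)//B3LYP-D3(BJ)/def2-SVP, in electronic energy in the gas phase, raises the barrier, counted from the separated molecules, by 6.3 kcal/mol. Likewise, going from B3LYP-D3(BJ)/def2-SVP to M06-2X/6-311+G(d,p)//B3LYP-D3(BJ)/def2-SVP, in electronic energy in the gas phase, raises the barrier, counted from the separated molecules, by 5.8 kcal/mol, and going from B3LYP-D3(BJ)/def2-SVP to ωB97X-D/def2-SVP//B3LYP-D3(BJ)/def2-SVP, in electronic energy in the gas phase, raises the barrier, counted from the separated molecules, by 4.5 kcal/mol.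

One last change remains on our list. Going from the gas phase to a conductor-like polarizable continuum model of acetonitrile at B3LYP-D3(BJ)/def2-SVP, in electronic energy, raises the barrier, counted from the separated molecules, by 2.0 kcal/mol. Going from the gas phase to the SMD (solvation model based on density) continuum model of acetonitrile at B3LYP-D3(BJ)/def2-SVP, in electronic energy, raises the barrier, counted from the separated molecules, by 1.4 kcal/mol. Two more entries complete it. Going from the gas phase to a conductor-like polarizable continuum model of toluene at B3LYP-D3(BJ)/def2-SVP, in electronic energy, raises the barrier, counted from the separated molecules, by 1.2 kcal/mol. Going from the gas phase to the SMD (solvation model based on density) continuum model of toluene at B3LYP-D3(BJ)/def2-SVP, in electronic energy, moves the barrier, counted from the separated molecules, by 0.6 kcal/mol: the two values count as about the same.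

Where does the step lead? We find a -69.2 kcal/mol reaction energy at ωB97M-V/def2-TZVP//B3LYP-D3(BJ)/def2-SVP in the gas phase, in electronic energy, between the separate, relaxed molecules of the two sides. The blind forecast of -55.0 kcal/mol for the reaction energy in electronic energy between the separate, relaxed molecules of the two sides at ωB97M-V/def2-TZVP//B3LYP-D3(BJ)/def2-SVP in the gas phase lies 14.2 kcal/mol over the calculated value. The calculation also has a -62.7 kcal/mol reaction energy at ωB97M-V/def2-TZVP//B3LYP-D3(BJ)/def2-SVP in the gas phase, in electronic energy, between the minima at the two ends of the path. We get a -59.6 kcal/mol reaction energy at B3LYP-D3(BJ)/def2-SVP in the gas phase, in electronic energy, between the minima at the two ends of the path.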